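A: The bonds to account for in `C[C@:3]1([CH:9]=O)[CH:7]=[CH:1][CH:5]=[C:6]1c1ccc([N+](=O)[O-])cc1>>C[C:3]1=[CH:7][CH:1]=[CH:5][C@@:6]1(c1ccc([N+](=O)[O-])cc1)[CH:9]=O` are C9-C6, which forms, and C9-C3, which breaks.

B: Where do those atoms sit in the drawing?

A: C3 and C6 are neighbours in a five-membered carbon ring. C3 carries the methyl group and the formyl group, whose carbon is C9. C6 carries the para-nitrophenyl group and stands in a double bond to C5.

B: So the formyl group changes carbons while the other two substituents stay put?

A: Yes. The methyl group stays on C3, and the para-nitrophenyl group stays on C6. C9 leaves one ring carbon for its neighbour, and the formyl group keeps its carbon-oxygen double bond as drawn.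

B: What becomes of the double bonds in the ring?

A: The reactant has them between C7 and C1 and between C5 and C6, and C3 is the ring carbon with four carbon neighbours. The product has them between C3 and C7 and between C1 and C5, and C6 is now the ring carbon with four carbon neighbours.

B: Does the ring keep its size and its count of double bonds?

A: Yes. It is five-membered on both sides and holds two conjugated double bonds on both sides. The benzene ring and its nitro group are drawn the same in reactant and product.

B: And the stereocentres?

A: C3 is a stereocentre in the reactant, and C6 is one in the product.

B: Do all these changes belong to one step?

A: All six bond changes belong to the same step.

B: How high is its barrier?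

A: Each number in a solvent rests on single points at the gas-phase geometries, in electronic energy at B3LYP-D3(BJ)/def2-SVP, and is set against the gas phase; the barrier is counted from the minimum at the reactant end of the path; up to 0.5 kcal/mol counts as about the same. In the calculation the formyl shift has a barrier of 17.4 kcal/mol in the gas phase.

B: For acetonitrile, the conductor-like model raises the barrier by 0.4 kcal/mol; SMD raises it by 0.4 kcal/mol: both count as about the same as in the gas phase.

A: For toluene, the conductor-like model raises the barrier by 0.2 kcal/mol; SMD raises it by 0.3 kcal/mol: both count as about the same as in the gas phase.

B: Between the two solvents in the conductor-like model the barrier differs by 0.2 kcal/mol, which counts as about the same.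

A: The charges are IAO charges. The labelled atoms as drawn are the ring carbons C3, C7, C1, C5 and C6 and the formyl carbon C9: C9-C6 forms, C9-C3 breaks, C3-C7 rises to a double bond, C5-C1 rises to a double bond, C6-C5 drops to a single bond, and C1-C7 drops to a single bond.

B: The labelled atoms bear about as much charge, whatever its sign, at the transition state as at the reactant end of the path. In every 100 steps computed alike whose labelled atoms bear about as much charge, signs aside, at the transition state, acetonitrile in the conductor-like model lowers the barrier in 46, raises it in 18 and leaves it about the same in 36: this step belongs to the 36 with about the same barrier; in SMD acetonitrile leaves this step's barrier about the same.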